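The ring in which the bonds change holds five reacting atoms at the saddle point, and the reaction as drawn carries their labels: `CC(=O)[N-:7]/[N+:3](C)=[N:8]/C(F)F.C[CH:6]=[CH2:4]>>CC(=O)[N:7]1[N:3](C)[N:8](C(F)F)[CH2:4][C@@H:6]1C`. As drawn, from left to right, this step is a 1,3-dipolar cycloaddition of an azimine to an alkene.

Before trusting any energy, a sceptic reads the structures. N7 carries the acetyl group, N3 a methyl group and N8 the difluoromethyl group. C4 is the methylene end of the alkene, and C6 is the end with the methyl group. What has to change? Two bonds form, N8-C4 and N7-C6. C4-C6 drops to a single bond, and N8-N3 drops to a single bond. The saddle point has the endo shape, with methyl as the reference group.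

Where do the structures come from? The saddle point and the minima on both sides were optimised at B3LYP-D3(BJ)/def2-SVP, and every other level is a single point on those geometries. Three things remain open. How high is the barrier at that level? What does each other level give for this same saddle point? How far does each figure stand from the first one?

Energies are given in electronic energy at B3LYP-D3(BJ)/def2-SVP in the gas phase and a barrier is counted from the separated molecules, unless something else is named. The starting figure for this step is a barrier of 5.6 kcal/mol at B3LYP-D3(BJ)/def2-SVP in the gas phase, in electronic energy, above the separated molecules.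

What happens when the basis set is changed and the functional kept? On the same geometries, the figure comes to a barrier of 11.3 kcal/mol at B3LYP-D3(BJ)/def2-TZVP//B3LYP-D3(BJ)/def2-SVP in the gas phase, in electronic energy, above the separated molecules. A second functional needs checking too, and for it the calculation yields a barrier of 7.6 kcal/mol at M06-2X/6-31G(d)//B3LYP-D3(BJ)/def2-SVP in the gas phase, in electronic energy, above the separated molecules. A third functional appears on two basis sets, beginning with a barrier of 9.2 kcal/mol at ωB97X-D/def2-SVP//B3LYP-D3(BJ)/def2-SVP in the gas phase, in electronic energy, above the separated molecules. Its second basis set brings a barrier of 14.4 kcal/mol at ωB97X-D/def2-TZVP//B3LYP-D3(BJ)/def2-SVP in the gas phase, in electronic energy, above the separated molecules. One functional remains, and it delivers a barrier of 13.1 kcal/mol at ωB97M-V/def2-TZVP//B3LYP-D3(BJ)/def2-SVP in the gas phase, in electronic energy, above the separated molecules.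

What about the two ends of the path, the separated molecules and the product? The same question applies there, and the starting figure is a reaction energy of -49.8 kcal/mol at B3LYP-D3(BJ)/def2-SVP in the gas phase, in electronic energy, between the separate, relaxed molecules of the two sides. The change of basis set brings a reaction energy of -41.2 kcal/mol at B3LYP-D3(BJ)/def2-TZVP//B3LYP-D3(BJ)/def2-SVP in the gas phase, in electronic energy, between the separate, relaxed molecules of the two sides. The second functional yields a reaction energy of -58.4 kcal/mol at M06-2X/6-31G(d)//B3LYP-D3(BJ)/def2-SVP in the gas phase, in electronic energy, between the separate, relaxed molecules of the two sides. The third functional has a reaction energy of -59.0 kcal/mol at ωB97X-D/def2-SVP//B3LYP-D3(BJ)/def2-SVP in the gas phase, in electronic energy, between the separate, relaxed molecules of the two sides on its first basis set. On its second basis set it has a reaction energy of -50.8 kcal/mol at ωB97X-D/def2-TZVP//B3LYP-D3(BJ)/def2-SVP in the gas phase, in electronic energy, between the separate, relaxed molecules of the two sides. The remaining functional delivers a reaction energy of -52.0 kcal/mol at ωB97M-V/def2-TZVP//B3LYP-D3(BJ)/def2-SVP in the gas phase, in electronic energy, between the separate, relaxed molecules of the two sides.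

Back to the barrier: how large is each difference from the starting figure? Taking the levels in the same order, in electronic energy in the gas phase, the change from B3LYP-D3(BJ)/def2-SVP to B3LYP-D3(BJ)/def2-TZVP//B3LYP-D3(BJ)/def2-SVP raises the barrier, counted from the separated molecules, by 5.7 kcal/mol. For the second functional, in electronic energy in the gas phase, the change from B3LYP-D3(BJ)/def2-SVP to M06-2X/6-31G(d)//B3LYP-D3(BJ)/def2-SVP raises the barrier, counted from the separated molecules, by 2.0 kcal/mol. For the third functional, in electronic energy in the gas phase, the change from B3LYP-D3(BJ)/def2-SVP to ωB97X-D/def2-SVP//B3LYP-D3(BJ)/def2-SVP raises the barrier, counted from the separated molecules, by 3.6 kcal/mol. With its second basis set, in electronic energy in the gas phase, the change from B3LYP-D3(BJ)/def2-SVP to ωB97X-D/def2-TZVP//B3LYP-D3(BJ)/def2-SVP raises the barrier, counted from the separated molecules, by 8.8 kcal/mol. And for the remaining functional, in electronic energy in the gas phase, the change from B3LYP-D3(BJ)/def2-SVP to ωB97M-V/def2-TZVP//B3LYP-D3(BJ)/def2-SVP raises the barrier, counted from the separated molecules, by 7.5 kcal/mol.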